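`C/[N+:4]([CH2-:6])=[CH:7]/[C:8](C)=O.CS[C:5]#[CH:9]>>CS[C:5]1=[CH:9][C@@H:7]([C:8](C)=O)[N:4](C)[CH2:6]1`

`C=C/[CH:7]=[N+:4](/C)[CH2-:6].CS[C:5]#[CH:9]>>C=C[C@H:7]1[N:4](C)[CH2:6][C:5](SC)=[CH:9]1`

Taken from left to right as drawn, the one reaction is a 1,3-dipolar cycloaddition of an azomethine ylide to an alkyne and so is the other.

Shared by both members: the alkyne on the left-hand side, with a methylthio group on C5 and a hydrogen on the terminal carbon C9, and the core of the ylide. That core is C6, a methylene end with the formal minus charge; N4, with the formal plus charge and a methyl group; and C7, double-bonded to N4. Right-hand side, for both: one molecule, with a five-membered ring made of N4, C6, C5, C9 and C7. New bonds: C7-C9 and C6-C5, and these two close the ring. No bond is cut outright. The C9-C5 triple bond of the alkyne is a double bond in the ring. The double bond at N4 is gone, and so are both formal charges, which leaves N4 a neutral nitrogen. The one thing changed between the members is the group on C7. The acetyl member has an acetyl group there, bonded through its carbonyl carbon C8; the vinyl member has a vinyl group. On both sides of each reaction, that group is directly on C7, an atom whose bonds change.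

Only the medium changes; the reaction energies stay electronic and at B3LYP-D3(BJ)/def2-SVP; the same structures, those optimised in the gas phase, are used in both media; for both members the reaction energy is taken between the separate, relaxed molecules of the two sides, right-hand side less left-hand side; reaction energies are ranked with their signs, the more negative being the lower, and not ranked at 1.0 kcal/mol or less apart.

The acetyl member's reaction energy in the gas phase amounts to -71.3 kcal/mol, the vinyl member's to -80.0 kcal/mol; the difference comes to 8.7 kcal/mol, and the lower value belongs to the vinyl member.

The acetyl member has a reaction energy of -68.3 kcal/mol in a conductor-like polarizable continuum model of toluene, the vinyl member one of -77.7 kcal/mol; the difference comes to 9.4 kcal/mol, and the lower value belongs to the vinyl member.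

The vinyl member's reaction energy less the acetyl member's equals the energy of an exchange on paper, in which the vinyl member's reaction runs forwards and the acetyl member's backwards.

The shifts from the gas phase to the conductor-like model of toluene are +3.0 kcal/mol (the acetyl member) and +2.3 kcal/mol (the vinyl member): the difference goes from -8.7 kcal/mol to -9.4 kcal/mol, a change of 0.7 kcal/mol.

Within the class (545 counted pairs from 374 reactions), a pair's difference changes by a median of 0.4 kcal/mol, against 2.3 kcal/mol for a reaction energy alone, both as sizes; in eight pairs out of ten the change is 0.8 kcal/mol or less; ranking is possible in the gas phase for 468 pairs: in the conductor-like model of toluene the ranking comes out the same in 462, opposite in none, too close to call in 6; this pair was itself counted.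

For a pair of the class that was not counted, the difference in the gas phase serves as the estimate in the conductor-like model of toluene, to within 0.8 kcal/mol eight times out of ten; in 462 of the 468 ranked pairs the lower member stays the same; one reaction energy alone shifts by 2.3 kcal/mol in the median, at least double the 0.4 kcal/mol of a difference; the accuracy of the continuum model is not what these counts test.

For this pair the rule is off by 0.7 kcal/mol, a miss within the 0.8 kcal/mol that covers eight pairs in ten; and the vinyl member keeps the lower reaction energy from the gas phase to the conductor-like model of toluene.

How often such an estimate holds was counted on some computed cases of the class; for further cases it may hold less often.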